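Could you take me through this step, `O=[S@:6]1[CH2:1][C:4](c2ccncc2)=[CH:2][CH2:5][O:7]1>>O=[S:6]=[O:7].c1cc([C:4](=[CH2:1])[CH:2]=[CH2:5])ccn1`, and tell me what its barrier comes to?

Start with what sits on the reacting atoms as drawn. The reactant `O=[S@:6]1[CH2:1][C:4](c2ccncc2)=[CH:2][CH2:5][O:7]1` is a six-membered ring that runs S6, C1, C4, C2, C5, O7 and back to S6. S6 carries a doubly bonded oxygen outside the ring and is drawn with a defined configuration; its ring neighbours are the methylene carbon C1 and the ring oxygen O7. C4 bears a pyridine ring, joined through the ring carbon para to the nitrogen, and it is doubly bonded to C2, which bears one hydrogen. C5 is a second methylene carbon, set between C2 and O7.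

As drawn, from left to right, this step is a retro-hetero-Diels-Alder loss of sulfur dioxide from a sultine to a diene.

Now take the bonds one at a time. The ring opens at two places: C1-S6 breaks, and C5-O7 breaks. Sulfur is then bonded to no carbon, and O7 has lost its bond to carbon. O7-S6 rises to a double bond, which gives `O=[S:6]=[O:7]`, where S6 bears two doubly bonded oxygens. The remaining changes lie in the four-carbon chain: C1-C4 rises to a double bond, C2-C5 rises to a double bond, and C4-C2 drops to a single bond. That chain leaves as the diene `[CH2:5]=[CH:2][C:4](=[CH2:1])c1ccncc1`, with a methylene end at C1 and another at C5, and with the pyridine ring still on C4. The pyridine ring and the outer oxygen on S6 keep their bonds as drawn.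

Electronic energies in the gas phase, barriers from the reactant at its lowest located minimum; both levels on geometries from B3LYP-D3(BJ)/def2-SVP. The path computed for this step runs through the exo saddle point, though the endo one is lower in energy.

-0.3 kcal/mol: by so much this step's barrier moves from B3LYP/def2-SVP, 21.8 kcal/mol, to B3LYP-D3(BJ)/def2-SVP, 21.5 kcal/mol.

For that change the class's median is -0.5 kcal/mol over 82 steps computed alike; eight of ten lie between -2.0 kcal/mol and +0.2 kcal/mol; this step lies inside that span.

The class's median move, -0.5 kcal/mol, is small: what counts on a next step of this class computed alike is the allowance: the barrier at B3LYP/def2-SVP with the median added came within 1.5 kcal/mol of the barrier at B3LYP-D3(BJ)/def2-SVP in eight of ten or more of these steps.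

For this step the sum is 21.3 kcal/mol and the barrier at B3LYP-D3(BJ)/def2-SVP 21.5 kcal/mol: 0.2 kcal/mol apart, within the allowance; without the median added the miss is 0.3 kcal/mol; this step is itself among the 82 steps counted.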